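`C[Si:7](C)(C)[CH2:9][C:5](CC#N)=[O:6]`

The forecaster thought at once of the trimethylsilyl group on C9 and of the carbonyl oxygen O6 on the neighbouring carbon C5. The step as drawn is `C[Si:7](C)(C)[CH2:9][C:5](CC#N)=[O:6]>>C[Si:7](C)(C)[O:6][C:5](CC#N)=[CH2:9]`. As drawn, from left to right, this step is a 1,3-shift of a silyl group from carbon to oxygen. Read from the drawing, Si7 starts on the methylene carbon C9, and C5 bears O6, C9 and a cyanomethyl group. On the right-hand side Si7 is attached to O6 and C5 is doubly bound to C9. Si7-O6 forms and Si7-C9 breaks, while C9-C5 rises to a double bond and C5-O6 drops to a single bond.

The forecaster pictured a cyclic arrangement in which silicon would be bound to C9 and O6 at once. It reasoned that silicon would tolerate such expanded coordination. The forecaster argued that silicon would still have to stretch away from C9 while only partly bonded to O6. It concluded that this cyclic arrangement would cost energy, and it concluded with a figure for the barrier. Both silicon bonds were expected to lie between bonded and nonbonded at the transition state. The forecaster expected the breaking bond to be stretched past its normal length, and it expected the forming bond to be still long. It assumed that replacing a silicon-carbon bond by a stronger silicon-oxygen bond would make the step exergonic. The forecaster judged that this driving force and the costly geometry would put the transition state roughly midway, and it called the transition state central.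

How long are the two silicon bonds along the path? The silyl group begins on carbon, with Si7-C9 measuring 1.93 Å at the reactant end of the path. Next comes Si7-C9 measuring 2.32 Å at the transition state. The forecast of 2.25 Å for Si7-C9 came out 0.07 Å too short, which counts as a hit. On the oxygen side the computed structure has Si7-O6 measuring 2.05 Å. The forecast of 2.05 Å for Si7-O6 came out exactly right, which counts as a hit. The migration ends with Si7-O6 measuring 1.71 Å at the product end of the path.

How far has the electronic structure travelled at the transition state? The bond orders are of Wiberg's kind, in the IAO basis and the charges are IAO charges, at B3LYP-D3(BJ)/def2-SVP. Around silicon the saddle structure carries Si7-O6 with a bond order of 0.35 at the transition state and Si7-C9 with a bond order of 0.34. Through C5 run the two remaining bonds, C9-C5 with a bond order of 1.40 and C5-O6 with a bond order of 1.40. The charges can be followed atom by atom. For O6 the path runs from O6 with a charge of -0.40 e at the reactant end of the path to O6 with a charge of -0.51 e at the transition state. For Si7 the corresponding pair is Si7 with a charge of 1.12 e at the reactant end of the path and Si7 with a charge of 1.21 e at the transition state. At the carbon end the calculation has C9 with a charge of -0.57 e at the reactant end of the path and C9 with a charge of -0.53 e at the transition state.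

Now the position of the saddle point between its two minima. Si7-O6 has made 47% of its change in bond order, and Si7-C9 has made 58% of its change in bond order. The two forming and breaking bonds have made 53% of their change in bond order on average. The blind forecast that the transition state would be central holds: this is a central transition state. Along the path the bonds change in one stage.

That leaves the energies. The level is ωB97M-V/def2-TZVP//B3LYP-D3(BJ)/def2-SVP in the gas phase and the energies are given in free energy (low modes after Grimme, 1 atm), unless something else is named; a barrier is counted from the minimum at the reactant end of the path. The step as a whole comes out with a reaction energy of -11.4 kcal/mol in free energy (low modes after Grimme, 1 atm) between the minima at the two ends of the path at ωB97M-V/def2-TZVP//B3LYP-D3(BJ)/def2-SVP in the gas phase. Of the continuum treatments, going from the gas phase to the SMD (solvation model based on density) continuum model of acetonitrile at B3LYP-D3(BJ)/def2-SVP, in electronic energy, moves the barrier, counted from the reactant at its lowest located minimum, by 0.4 kcal/mol, which counts as about the same. Likewise, going from the gas phase to the SMD (solvation model based on density) continuum model of toluene at B3LYP-D3(BJ)/def2-SVP, in electronic energy, moves the barrier, counted from the reactant at its lowest located minimum, by 0.1 kcal/mol, which counts as about the same. The height of the barrier itself remains. Keeping the structures of the saddle point and of the minima on both sides as B3LYP-D3(BJ)/def2-SVP gave them, the barrier in free energy (low modes after Grimme, 1 atm) above the minimum at the reactant end of the path in the gas phase is 35.2 kcal/mol at B3LYP-D3(BJ)/def2-SVP, 34.1 kcal/mol at M06-2X/6-31G(d), 37.7 kcal/mol at ωB97X-D/6-311+G(d,p), 35.3 kcal/mol at ωB97X-D/def2-TZVP and 31.7 kcal/mol at ωB97M-V/def2-TZVP. The blind forecast of 31.0 kcal/mol for the barrier in free energy (low modes after Grimme, 1 atm) above the minimum at the reactant end of the path at ωB97M-V/def2-TZVP//B3LYP-D3(BJ)/def2-SVP in the gas phase came out 0.7 kcal/mol too low, which counts as a hit.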